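`C[BH-:1](C)[N+:8](c1ccoc1)=[CH2:7]>>C[B:1](C)[N:8](c1ccoc1)[CH3:7]`

`CC(=O)OC[N+:8]([BH-:1](C)C)=[CH2:7]>>CC(=O)OC[N:8]([B:1](C)C)[CH3:7]`

As drawn, from left to right, either reaction is a hydride shift from boron to carbon in the Lewis adduct of a borane and an imine.

In both the 3-furyl member and the acetoxymethyl member, the reactant has the same core: B1 carries two methyl groups and the hydrogen H1 and is bonded to N8, and N8 is joined by a double bond to the methylene carbon C7. B1 bears a formal negative charge and N8 a formal positive one. The H1-C7 bond forms, the B1-H1 bond breaks, and C7-N8 drops to a single bond. The B1-N8 bond is drawn single on both sides. The one group that differs is the third substituent on N8, and N8 is itself a reacting atom, the one that gives up its double bond to C7. In the 3-furyl member this group is a furan ring of five atoms, attached through a ring carbon that has no bond to the ring oxygen. In the acetoxymethyl member it is a methylene carbon that carries the oxygen of an acetate ester. No bond of either group forms or breaks. Each product is a neutral aminoborane: B1 holds its two methyl groups and N8, and N8 bears the methyl group built on C7 alongside the varied group.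

No structure is optimised anew in the solvent model: the geometries are the gas-phase ones; both members' barriers are counted from the reactant at its lowest located minimum; the numbers compared are electronic energies at B3LYP-D3(BJ)/def2-SVP; no lower barrier is named where the two lie within 1.0 kcal/mol.

In the gas phase the barrier is 25.6 kcal/mol for the 3-furyl member and 25.4 kcal/mol for the acetoxymethyl member: the two lie 0.2 kcal/mol apart, too close to call.

The 3-furyl member's barrier stands at 27.5 kcal/mol and the acetoxymethyl member's at 28.8 kcal/mol in a conductor-like polarizable continuum model of acetonitrile; the gap is 1.3 kcal/mol, and the lower barrier is the 3-furyl member's.

Set against the gas phase, the conductor-like model of acetonitrile moves the 3-furyl member's barrier by +1.9 kcal/mol and the acetoxymethyl member's by +3.4 kcal/mol; the gap between the two, counted as the acetoxymethyl member's barrier less the 3-furyl member's, changes from -0.2 kcal/mol to +1.3 kcal/mol, by 1.5 kcal/mol.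

Over 115 counted pairs, made of 80 reactions of this class, the same change of medium moves a barrier by 2.7 kcal/mol in the median and a pair's gap by 0.5 kcal/mol, sizes without sign; eight of ten gaps move by 1.0 kcal/mol or less; where the gap is called in the gas phase, in 75 pairs, the order holds in the conductor-like model of acetonitrile in 65, turns in none and is too close to call in 10; this pair is one of those counted.

Should a further pair of this class come up, the estimate of the gap in the conductor-like model of acetonitrile is the gap in the gas phase, to within 1.0 kcal/mol in eight cases of ten; the barriers themselves move at least twice as far: 2.7 kcal/mol in the median against 0.5 kcal/mol; the 1.0 kcal/mol comes from the spread of the gaps' moves and holds nothing of the error of the continuum model.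

With 1.5 kcal/mol, the move of this pair's gap lies beyond the 1.0 kcal/mol that eight of ten keep; and an order that cannot be called in the gas phase is called in the conductor-like model of acetonitrile: the lower barrier is the 3-furyl member's.

How often such an estimate holds was counted on some computed cases of the class; for further cases it may hold less often.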